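Which bonds have to be made, and which broken, in `COC(=O)[c:6]1[n:8][n:10][cH:11][n:3][n:1]1.C[Si](C)(C)[C:2]#[CH:9]>>COC(=O)[C@@:6]12[N:8]=[N:10][C@@H:11]([N:3]=[N:1]1)[CH:9]=[C:2]2[Si](C)(C)C`?

The step drawn here, read from left to right, is a Diels-Alder reaction of an azine with an alkyne.

The step makes two new bonds: C6-C2 forms, and C11-C9 forms. No bond breaks outright: each pair of atoms bonded on the left side stays bonded on the right side.

What are the two molecules on the left? The azine `COC(=O)[c:6]1[n:8][n:10][cH:11][n:3][n:1]1` is a six-membered ring of four nitrogens and two carbons, with the nitrogens standing in two adjacent pairs, N1 with N3 and N8 with N10. The alkyne `[CH:9]#[C:2][Si](C)(C)C` has its triple bond between C2 and C9.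

What sits at the four reacting carbons? C6 bears the methyl ester group and C11 a hydrogen. C2 bears the trimethylsilyl group and C9 a hydrogen. The new bond C6-C2 joins the two carbons with substituents, and the new bond C11-C9 joins the two carbons with hydrogens.

What stands on the right? The product `COC(=O)[C@:6]12[N:8]=[N:10][C@H:11]([CH:9]=[C:2]1[Si](C)(C)C)[N:3]=[N:1]2` is one bicyclic molecule with C6 and C11 as its bridgeheads, linked by three bridges of two atoms each: N1 with N3, N8 with N10, and C2 with C9.

How do the remaining bonds change? C6-N1, C6-N8, N3-C11 and N10-C11 each drop to a single bond. N1-N3 rises to a double bond, and N8-N10 rises to a double bond. The triple bond C2-C9 drops to a double bond.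

Both reaction energies are differences between the separate, relaxed molecules of the two sides, product side less reactant side; the geometries, the harmonic frequencies and the energies all come from one level, B3LYP-D3(BJ)/def2-SVP in the gas phase; the class is one in which two molecules become one; free energies are for ideal gases at 298.15 K, each species at 1 atm; the entropy term of a correction is minus that temperature times the change of entropy, so a loss of entropy gives it a plus sign. For this step the calculation gives a reaction energy of -42.1 kcal/mol in electronic energy and of -24.2 kcal/mol in free energy: its correction is +17.9 kcal/mol. The entropy term, taken alone, is +15.7 kcal/mol: joining two molecules into one turns translation and rotation into vibration; the remaining +2.2 kcal/mol of the correction comes from zero-point energy and thermal enthalpy. Taking every class together, over 30,148 computed steps in which two molecules become one, none larger than 28 non-hydrogen atoms, the median correction is +18.1 kcal/mol, four in five from +16.0 kcal/mol to +19.8 kcal/mol; for a similar step of a class not counted here the rule by the count of molecules says: add 18.1 kcal/mol to its electronic reaction energy; margin 2.1 kcal/mol. That margin comes from the classes counted, most of them cycloadditions, and does not hold for every class: many steps that join two molecules add only about 15 kcal/mol. For the 182 steps counted in this class alone the correction has a median of +17.7 kcal/mol and spans +15.7 kcal/mol to +19.3 kcal/mol in four cases of five; this step's own correction lies inside that range. The reaction energy in free energy of a further step of this class is estimated as its electronic reaction energy plus 17.7 kcal/mol, the margin being 2.0 kcal/mol (how far that range reaches from its median: at least four in five of the counted steps stay within that margin); what the margin covers is the correction's spread, not the error of a reaction energy. This step by the count of molecules: -24.0 kcal/mol, against -24.2 kcal/mol from the calculation, a gap of 0.2 kcal/mol, inside the count's margin of 2.1 kcal/mol. The class's rule, worked likewise: -42.1 kcal/mol plus 17.7 kcal/mol gives -24.4 kcal/mol, and that lies 0.2 kcal/mol from the computed -24.2 kcal/mol, inside the class's margin of 2.0 kcal/mol; here the two rules come equally near.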